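Student: In the ring `O=C1CC(O)N1`, which of the two ring bonds gives way first, and how high is the climb to the two fragments?

Let us start with what the drawing shows. The labelled reactant is `O=[C:9]1[NH:5][CH:7](O)[CH2:2]1`, a ring of four atoms: C9, N5, C7 and C2. C9 carries the carbonyl oxygen. N5 carries one hydrogen and is bonded to both C9 and C7. C7 carries the hydroxy group, and C2 is a methylene carbon between C7 and C9. The products are `[CH2:2]=[CH:7]O` and `[NH:5]=[C:9]=O`. To get there, C2-C9 breaks and C7-N5 breaks. In the drawn products C7-C2 rises to a double bond and N5-C9 rises to a double bond. The four reacting atoms are the ring itself.

Now for what one would expect from the structures alone. A forecaster reasoned that loosening the bond at C7 would leave that carbon short of electrons, and it reasoned that the hydroxy oxygen could make up for this with a lone pair. The forecaster thought that N5 would keep the electron pair beside the carbonyl group. The carbon-carbon ring bond was expected to have no such support, so it should change second. The forecaster held that the second bond would give way without a separate intermediate. It reasoned that the fragments should be no great gain over the ring, so the transition state should sit in the middle of the path. The forecaster argued that two single bonds would have to be undone and that the hydroxy group should ease this, and it guessed the barrier from that.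

Two conventions come next. For the bonds, the charges are IAO charges and the bond orders are of Wiberg's kind, in the IAO basis. For the energies, what follows is electronic energy at B3LYP-D3(BJ)/def2-SVP in the gas phase wherever nothing else is named, with each barrier counted from the minimum at the reactant end of the path.

Now walk the path from the ring end, and look at the two ring bonds side by side. In the calculation, 23% into the stretch of the path in which the bonds change, the electronic energy at B3LYP-D3(BJ)/def2-SVP in the gas phase stands at 26.1 kcal/mol above the minimum at the reactant end of the path; C2-C9 is 1.56 Å long (bond order 0.88), C7-N5 is 1.94 Å long (0.63). On the sequence: the blind forecast that C7-N5 would change before C2-C9 along the path holds: along the path C7-N5 changes before C2-C9.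

What to watch next is the top of the climb. The calculation gives a barrier of 40.8 kcal/mol in electronic energy above the minimum at the reactant end of the path at B3LYP-D3(BJ)/def2-SVP in the gas phase. On the same geometries it gives a barrier of 44.0 kcal/mol in electronic energy above the minimum at the reactant end of the path at ωB97M-V/def2-TZVP//B3LYP-D3(BJ)/def2-SVP in the gas phase. As for the height, the blind forecast of 38.0 kcal/mol for the barrier in electronic energy above the minimum at the reactant end of the path at B3LYP-D3(BJ)/def2-SVP in the gas phase came out 2.8 kcal/mol too low. As for the place of the top, the blind forecast that the transition state would be central does not hold: judged by how far the bond changes have come, the transition state is late.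

Beyond the top, look at what remains between the two fragments near the product end. In the calculation, 97% into the stretch of the path in which the bonds change, the electronic energy at B3LYP-D3(BJ)/def2-SVP in the gas phase stands at 28.4 kcal/mol above the minimum at the reactant end of the path; C2-C9 is 2.32 Å long (bond order 0.10), C7-N5 is 2.58 Å long (0.01). On the number of stages: the blind forecast that the path would run in one stage holds: the path runs in one stage.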